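What barrier and what transition state belong to the step `c1ccc([N-:7][N+:1]#[CH:2])cc1.OC[C:4]#[CH:5]>>OC[c:4]1[n:7](-c2ccccc2)[n:1][cH:2][cH:5]1`?

On seeing the structures the forecaster thought of C2 and N7 as the two ends of a dipole that would add across the carbon-carbon triple bond. The step drawn here, read from left to right, is a 1,3-dipolar cycloaddition of a nitrile imine to an alkyne. Partner A is `[CH:2]#[N+:1][N-:7]c1ccccc1`, which bears N1, C2 and N7, and partner B is `[CH:5]#[C:4]CO`, which bears C4 and C5. In the first molecule N1 stands between C2 and N7, C2 carries a hydrogen and N7 carries the phenyl group. In the second molecule C4 and C5 are joined by the triple bond, C5 carries a hydrogen and C4 carries the hydroxymethyl group. Two bonds form, C2-C5 and N7-C4. The product is drawn with a five-membered ring, with the phenyl group on a ring nitrogen and the hydroxymethyl group on the neighbouring ring carbon.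

The forecaster reasoned that unsubstituted C5 would carry the largest orbital coefficients, so C2-C5 should be the more advanced of the forming bonds. It reasoned that the phenyl group would conjugate with the nitrogen lone pair and make N7 the less reactive end. The forecaster expected N7-C4 to lag and to be distinctly longer than C2-C5. The forecaster judged that the hydroxymethyl group would do little to activate the alkyne. It expected the orientation as drawn to have a somewhat higher barrier than the alternative one. It reasoned that a nitrile imine would be a reactive dipole and that this should keep the climb in check. The forecaster reasoned that trading two pi bonds for two sigma bonds should make the step very exothermic. It concluded that the transition state should lie early, with both forming bonds still long.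

Now for the calculation. For the energies that follow, unless the sentence names something else, read every energy as electronic energy at ωB97M-V/def2-TZVP on geometries from B3LYP-D3(BJ)/def2-SVP in the gas phase and every barrier as measured from the separated molecules. What does the step release overall? The calculation assigns it a reaction energy of -112.1 kcal/mol in electronic energy between the separate, relaxed molecules of the two sides at ωB97M-V/def2-TZVP//B3LYP-D3(BJ)/def2-SVP in the gas phase. Is there an intermediate on the way? The path has a single stage.

How high is the climb? Keeping the structures of the saddle point and of the minima on both sides as B3LYP-D3(BJ)/def2-SVP gave them, the barrier in electronic energy above the separated molecules in the gas phase is 2.7 kcal/mol at B3LYP/6-31G(d), 5.3 kcal/mol at M06-2X/def2-TZVP and 4.2 kcal/mol at ωB97M-V/def2-TZVP. The blind forecast of 13.0 kcal/mol for the barrier in electronic energy above the separated molecules at ωB97M-V/def2-TZVP//B3LYP-D3(BJ)/def2-SVP in the gas phase lies 8.8 kcal/mol over the calculated value.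

What goes into that climb? The electronic distortion energy of partner A at B3LYP-D3(BJ)/def2-SVP in the gas phase, 10.0 kcal/mol, is larger than that of partner B, 4.8 kcal/mol. Opposite these costs stands an electronic interaction energy of -17.8 kcal/mol between the two distorted partners at the transition state at B3LYP-D3(BJ)/def2-SVP in the gas phase. Partner A offers the HOMO of partner A at -5.9 eV at B3LYP-D3(BJ)/def2-SVP and the LUMO of partner A at -1.5 eV at B3LYP-D3(BJ)/def2-SVP. Partner B offers the HOMO of partner B at -7.5 eV at B3LYP-D3(BJ)/def2-SVP and the LUMO of partner B at 0.4 eV at B3LYP-D3(BJ)/def2-SVP. Across these frontier orbitals, the gap from the HOMO of partner A to the LUMO of partner B at B3LYP-D3(BJ)/def2-SVP, 6.3 eV, is larger than the gap from the HOMO of partner B to the LUMO of partner A at B3LYP-D3(BJ)/def2-SVP, 6.0 eV. By bond order is meant the Wiberg bond order in the IAO basis, by charge the IAO charge, at B3LYP-D3(BJ)/def2-SVP. Partner A has given up 0.03 e of charge at the transition state, and partner B has taken up 0.03 e of charge at the transition state.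

Next comes the geometry of the forming bonds. The finished ring has a C2-C5 distance of 1.41 Å at the product end of the path and an N7-C4 distance of 1.38 Å. Going back along the path, the optimised saddle point has a C2-C5 distance of 2.20 Å at the transition state, and the forecast of 2.20 Å for C2-C5 is exactly the calculated value and counts as a hit. Across the other end of the forming ring the structure shows an N7-C4 distance of 2.71 Å, and the forecast of 2.60 Å for N7-C4 is 0.11 Å shorter than the calculated value and counts as a hit.

How far have the bonds come? The saddle point carries a bond order of 0.27 for C2-C5 and a bond order of 0.13 for N7-C4. Inside the two molecules it carries a bond order of 2.13 for C2-N1 and a bond order of 2.62 for C5-C4. C2-C5 has made 20% of its change in bond order, and N7-C4 has made 10% of its change in bond order. On average the two forming bonds stand at 15% of their change in bond order. The blind forecast that the transition state would be early holds: the transition state is early.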